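`O=[C:5]1[CH2:8][C:6](c2cccc(Cl)c2)=[C:2](C(F)(F)F)[CH2:4][O:1]1>>O=[C:5]=[O:1].FC(F)(F)[C:2]([C:6](c1cccc(Cl)c1)=[CH2:8])=[CH2:4]`

`N#CC[C:6]1=[C:2](C(F)(F)F)[CH2:4][O:1][C:5](=O)[CH2:8]1>>N#CC[C:6]([C:2](C(F)(F)F)=[CH2:4])=[CH2:8].O=[C:5]=[O:1]`

Read from left to right, both reactions drawn here are of one class: each is a retro-hetero-Diels-Alder loss of carbon dioxide from a 3,6-dihydro-2-pyranone to a diene.

One change between the two structures: the group on C6 is a 3-chlorophenyl ring in the 3-chlorophenyl member and a cyanomethyl chain in the cyanomethyl member. Nothing else in the drawings differs. The reactant is a six-membered ring with one ring oxygen and one carbonyl group. Walking round it by label: O1 is bonded to the carbonyl carbon C5, C5 to the methylene carbon C8, C8 to C6, C6 by a double bond to C2, C2 to the methylene carbon C4, and C4 back to O1. C2 carries a trifluoromethyl group. Two bonds break, C8-C5 and C4-O1, and no new bond forms between atoms that started apart. As drawn, C8-C6 rises to a double bond, C2-C4 rises to a double bond, O1-C5 rises to a double bond, and C6-C2 drops to a single bond. The varied group sits on C6, which neither gains nor loses a neighbour; C6 is bonded directly to C8, an atom that loses its bond to C5. In the 3-chlorophenyl member a ring carbon is attached to C6; in the cyanomethyl member a methylene carbon is, and that carbon bears the cyano group. The products are carbon dioxide, built from C5, its carbonyl oxygen and O1, and an open-chain diene running C8, C6, C2, C4, with methylene ends at C8 and C4, the trifluoromethyl group on C2 and the varied group on C6.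

A barrier means, for both members, the height above the reactant at its lowest located minimum; the energies at both levels rest on the geometries optimised at B3LYP-D3(BJ)/def2-SVP; every barrier below is an electronic energy in the gas phase; a gap is called only where it is larger than 1.0 kcal/mol.

The 3-chlorophenyl member comes to a barrier of 40.0 kcal/mol at B3LYP/def2-SVP, the cyanomethyl member to one of 41.3 kcal/mol: the 3-chlorophenyl member has the lower barrier, by 1.3 kcal/mol.

The 3-chlorophenyl member's barrier stands at 38.4 kcal/mol and the cyanomethyl member's at 40.3 kcal/mol at B3LYP-D3(BJ)/def2-SVP; the 3-chlorophenyl member's is the lower by 1.9 kcal/mol.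

Set against B3LYP/def2-SVP, B3LYP-D3(BJ)/def2-SVP moves the 3-chlorophenyl member's barrier by -1.6 kcal/mol and the cyanomethyl member's by -1.0 kcal/mol: the gap (the cyanomethyl member's barrier less the 3-chlorophenyl member's) goes from +1.3 kcal/mol to +1.9 kcal/mol and so moves by 0.6 kcal/mol.

Across 387 counted pairs of 306 reactions in this class, barriers move by 0.9 kcal/mol in the median, gaps by 0.4 kcal/mol, each taken without its sign; in eight of ten pairs the gap moves by 1.0 kcal/mol at most; where the gap is called at B3LYP/def2-SVP, in 253 pairs, the order holds at B3LYP-D3(BJ)/def2-SVP in 236, turns in none and is too close to call in 17; this pair is one of those counted.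

When a further pair of the class is taken up, the estimate of the gap at B3LYP-D3(BJ)/def2-SVP is the gap at B3LYP/def2-SVP, to within 1.0 kcal/mol in eight cases of ten; a barrier by itself moves by 0.9 kcal/mol in the median, at least twice as far as a gap (0.4 kcal/mol); these numbers leave aside how near either level comes to the truth.

This pair's gap moves by 0.6 kcal/mol, within the allowance of 1.0 kcal/mol; the 3-chlorophenyl member has the lower barrier at B3LYP/def2-SVP and at B3LYP-D3(BJ)/def2-SVP alike: the order holds.

How often such an estimate holds was counted on some computed cases of the class; for further cases it may hold less often.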